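As drawn in `[H]/[N:9]=[C:6](\C)CC.[H]/N=[C:8](/C)[NH2:7]>>[H]/N=[C:8](/C)[NH:9][C:6](C)(CC)[NH2:7]`, C6 carries a methyl and an ethyl group and is double-bonded to N9, which holds one hydrogen. In the partner, C8 carries a methyl group, the amino nitrogen N7 and a doubly bonded imino nitrogen. Reading across the arrow, C6-N7 forms, C8-N9 forms and C8-N7 breaks, while C6-N9 drops to a single bond. C8 therefore ends with N9 in the place of N7, and it keeps its methyl group and its imino nitrogen. C6 ends with four single bonds: to its methyl group, its ethyl group, N7 and N9. The hydrogens stay where they are drawn: N7 has two on both sides of the arrow, and N9 has one. All the changes lie among C6, N7, C8 and N9, and at the saddle point these reacting atoms form a ring of four atoms.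

The saddle point and the minima on both sides were optimised at B3LYP-D3(BJ)/def2-SVP in gas phase, and the other levels discussed here are single points on those structures. How high does this saddle point lie above the two separated molecules? How far does that number differ from one level to the next, and what does the dispersion term contribute to it? The discussion is confined to this one saddle point and offers no ranking of the levels.

Energies are given in electronic energy at B3LYP-D3(BJ)/def2-SVP in the gas phase, unless something else is named, and a barrier is counted from the separated molecules. At the level of the optimisation, the calculation arrives at a 53.2 kcal/mol barrier in electronic energy above the separated molecules at B3LYP-D3(BJ)/def2-SVP in the gas phase. The next level to take is the one stripped of the dispersion term, and its result is a 61.3 kcal/mol barrier in electronic energy above the separated molecules at B3LYP/def2-SVP//B3LYP-D3(BJ)/def2-SVP in the gas phase. At B3LYP-D3(BJ)/def2-SVP, in electronic energy, the D3(BJ) dispersion term lowers the barrier, counted from the separated molecules, by 8.0 kcal/mol.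

Two further levels remain, each again a single point on the optimised structures. The first of them yields a 56.1 kcal/mol barrier in electronic energy above the separated molecules at M06-2X/def2-TZVP//B3LYP-D3(BJ)/def2-SVP in the gas phase. Going from B3LYP-D3(BJ)/def2-SVP to M06-2X/def2-TZVP//B3LYP-D3(BJ)/def2-SVP, in electronic energy in the gas phase, raises the barrier, counted from the separated molecules, by 2.8 kcal/mol. The remaining level returns a 55.6 kcal/mol barrier in electronic energy above the separated molecules at ωB97M-V/def2-TZVP//B3LYP-D3(BJ)/def2-SVP in the gas phase. Going from B3LYP-D3(BJ)/def2-SVP to ωB97M-V/def2-TZVP//B3LYP-D3(BJ)/def2-SVP, in electronic energy in the gas phase, raises the barrier, counted from the separated molecules, by 2.4 kcal/mol.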